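I take nothing on trust and go through each drawing atom by atom.

`C[C:10]1=[N:5]N[C:8](O)=[N:6]C1>>C[C:10]12C[N:6]1[C:8]1(O)N[N:5]12` is the first reaction, and it has four labelled atoms. C10 is a ring carbon that bears a methyl group. It is drawn with a double bond to N5 and a single bond to a ring methylene. N5 is the nitrogen at the other end of that double bond, and its second neighbour is a ring nitrogen that carries a hydrogen. C8 is joined to that same hydrogen-bearing nitrogen, bears a hydroxyl group, and is drawn with a double bond to N6. N6 has the methylene for its second neighbour, and the methylene leads back to C10. I go round once to check: the ring of the starting molecule has six members, three of them nitrogens.

`C[NH:3][CH3:2].C/[N:7]=[CH:4]/N>>C[N:7]([C@H:4](N)[NH:3]C)[CH3:2]` is the second reaction, again with four labelled atoms, here spread over two molecules. N3 is the nitrogen of dimethylamine. It carries one hydrogen and two methyl groups, and C2 is the carbon of one of those methyl groups. The other molecule is an open chain too. C4 is the carbon between its two nitrogens, with one hydrogen, an amino group and a double bond to N7. N7 is the nitrogen at the end of that double bond and bears a methyl group of its own.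

Now for what changes, read off the two sides of each arrow. In the ring compound C8-N5 forms and C10-N6 forms, and each of these new bonds runs across the ring. C8-N6 drops to a single bond, and C10-N5 drops to a single bond. Is any bond cut through? I find none in the drawing: every pair of atoms joined at the start is still joined at the end. The product keeps the methyl group and the hydroxyl group, and both double bonds are gone. Where one ring stood there are now three. C10, the methylene and N6 make a three-membered ring. C8, the hydrogen-bearing nitrogen and N5 make another. C10, N6, C8 and N5 make a four-membered ring between those two.

In the open-chain pair C4-N3 forms and N7-C2 forms, C2-N3 breaks, and C4-N7 drops to a single bond. In words, the amine nitrogen lets go of one methyl group, that methyl group goes to N7, and the amine nitrogen attaches to C4. What is there at the end is a single molecule with no ring and no double bond. C4 holds its hydrogen and three nitrogens: the amino group, N3 with its hydrogen and its remaining methyl group, and N7 with two methyl groups. C4 is now drawn as a stereocentre.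

Where are the two alike? Each has two labelled carbons and two labelled nitrogens. In each, two bonds form, and every one of them joins a carbon to a nitrogen. At the saddle point of each, the reacting atoms form a ring of four atoms. They part in much else. The ring compound folds onto itself, gives up two double bonds and breaks nothing. The amine and its partner join up, give up one double bond and break one bond, and a methyl group changes its nitrogen. Only the ring compound carries oxygen. Counted off the left-hand sides of the arrows, two molecules go into the second reaction, one into the first reaction; in neither is a hydrogen among the atoms whose bonds form or break.

The level is ωB97M-V/def2-TZVP on geometries from B3LYP-D3(BJ)/def2-SVP in the gas phase throughout; the first reaction's barriers are counted from the minimum at the reactant end of the path, the second's from the separated molecules. Zero-point and thermal terms come from a frequency calculation at B3LYP-D3(BJ)/def2-SVP, at 298.15 K. The barrier of the first reaction, kind by kind, in kcal/mol: 94.2 (electronic energy), 91.5 (with zero-point energy), 91.5 (enthalpy), 91.6 (free energy, harmonic, 1 atm), 91.6 (free energy, low modes after Grimme, 1 M). The second reaction's barrier in kcal/mol: electronic energy 79.4; with zero-point energy 79.4; enthalpy 78.9; free energy (harmonic, 1 atm) 91.0; free energy (low modes after Grimme, 1 M) 89.4. Moving the standard state from 1 atm to 1 M lowers the free-energy barrier by 1.9 kcal/mol at 298.15 K (RT ln 24.46) where two molecules become one saddle point, as in the second reaction, and leaves it as it is where one species goes in, as in the first reaction. What is left of the last step once the standard state is set aside, about 0.0 in the first reaction and about +0.2 kcal/mol in the second, is the low modes' treatment after Grimme.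

With the ring compound set beside the amine and its partner, in electronic energy the first reaction's barrier is the higher by 14.8 kcal/mol, in free energy (low modes after Grimme, 1 M) by 2.2 kcal/mol: the gap has shrunk by 12.6 kcal/mol. Going from a single ring on one side and a pair of open chains on the other, from enthalpy to free energy (harmonic, 1 atm) the second reaction's barrier shifts by +12.1 and the first reaction's by +0.1 kcal/mol; 12.0 kcal/mol lies between the two steps, and the higher one is the second reaction's. One molecule is still one structure at its saddle point: Of the first reaction's step of +0.1 kcal/mol from enthalpy to free energy (harmonic, 1 atm), translation gives 0.0, rotation +0.1, the vibrations 0.0 kcal/mol. Two molecules are one structure at the saddle point where the methyl group passes across: Of the second reaction's step of +12.1 kcal/mol from enthalpy to free energy (harmonic, 1 atm), translation gives +10.6, rotation +5.4, the vibrations -3.9 kcal/mol. Ring compound and open-chain pair side by side, of the two steps from enthalpy to free energy, the motion of whole molecules (translation and rotation) gives +16.0 in the second reaction and +0.1 kcal/mol in the first reaction: in the second reaction the vibrations give back a part of what the lost motion costs. Looking beyond the amine and its partner, as in 100 of 100 pairs of this kind, the reaction from two molecules has the higher step from enthalpy to free energy. Two molecules that move and turn freely become one structure at the saddle point; motions of whole molecules become vibrations, entropy is lost, and at 298.15 K that loss raises the free-energy barrier. For each reaction in turn, the ring closure and the methyl transfer, the step that moves the barrier most is the step from electronic energy to electronic energy with zero-point energy in the first reaction (-2.7 kcal/mol) and the step from enthalpy to free energy (harmonic, 1 atm) in the second (+12.1 kcal/mol).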